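An allyl chain on a boron atom on one side and a propyl chain on an aldehyde carbon on the other: these are the groups next to the reacting atoms in `C1CO[B:2]([CH2:1][CH:7]=[CH2:8])O1.CCC[CH:5]=[O:3]>>CCC[C@@H:5]([CH2:8][CH:7]=[CH2:1])[O:3][B:2]1OCCO1`. The step drawn here, read from left to right, is an allylboration of an aldehyde. The boron partner, `[CH2:8]=[CH:7][CH2:1][B:2]1OCCO1`, is a cyclic boronic ester, and B2 belongs to a five-membered ring that also holds two oxygen atoms and two carbon atoms. Its allyl chain runs from C1, the methylene carbon bound to boron, through C7 to the terminal methylene carbon C8, with the double bond drawn between C7 and C8. The second molecule, `CCC[CH:5]=[O:3]`, is butanal, with C5 as its carbonyl carbon and O3 as its carbonyl oxygen. The right-hand side holds one molecule, `[CH2:1]=[CH:7][CH2:8][C@H:5](CCC)[O:3][B:2]1OCCO1`, a borate ester in which O3 bridges C5 and B2. Two bonds are new on that side: C8-C5 forms and B2-O3 forms. One bond is gone: C1-B2 breaks. Within the allyl chain, C7-C1 rises to a double bond and C8-C7 drops to a single bond, while O3-C5 drops to a single bond. The six atoms B2, C1, C7, C8, C5 and O3 make up the ring in which these bonds change. C5 is drawn in the product as a stereocentre of one configuration. Energies, geometries and harmonic frequencies alike come from B3LYP-D3(BJ)/def2-SVP, gas phase; throughout this class two molecules become one; each reaction energy is the difference between the separate, relaxed molecules of the two sides: what the product side has, less what the reactant side has; free energies are for ideal gases at 298.15 K, each species at 1 atm. This step's reaction energy: -43.4 kcal/mol in electronic energy, -24.9 kcal/mol in free energy; the correction is +18.5 kcal/mol. By itself the entropy term is +15.0 kcal/mol: of two molecules' translation and rotation only one molecule's is left in the product; beside the entropy term stands +3.5 kcal/mol of zero-point energy and thermal enthalpy. Over 22,021 computed steps of every class in which two molecules become one (up to 28 non-hydrogen atoms), the correction has a median of +18.1 kcal/mol, and four in five lie between +16.1 kcal/mol and +19.7 kcal/mol; so a step of no known class is estimated by its electronic reaction energy plus 18.1 kcal/mol, with 2.0 kcal/mol as the margin. That margin comes from the classes counted, most of them cycloadditions, and does not hold for every class: many steps that join two molecules add only about 15 kcal/mol. Narrowed to this class (98 counted steps) the median correction is +16.9 kcal/mol and four in five fall between +15.9 kcal/mol and +18.5 kcal/mol; the step told here stands at the upper end of that range. To estimate the reaction energy in free energy of a further step of this class, add 16.9 kcal/mol to its electronic reaction energy and allow 1.6 kcal/mol, as far as that range reaches from the median; both margins are on the correction between the two kinds of energy, neither on the level's own error. For this step the count of molecules alone leads to -25.3 kcal/mol, the calculation to -24.9 kcal/mol: a gap of 0.4 kcal/mol, inside the count's margin of 2.0 kcal/mol. By the class's median, -43.4 kcal/mol plus 16.9 kcal/mol, the estimate for this step is -26.5 kcal/mol: a gap of 1.6 kcal/mol to the computed -24.9 kcal/mol, inside the class's margin of 1.6 kcal/mol; here the coarser rule comes nearer.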